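`COC(OC)[C:4]1=[CH:1][C@@H:3](C)[N:5]=[N:9][CH2:7]1`

A methyl group and a hydrogen sit on C3, a dimethoxymethyl group sits on C4, and C7 is a methylene carbon, in the step `COC(OC)[C:4]1=[CH:1][C@@H:3](C)[N:5]=[N:9][CH2:7]1>>COC(OC)[C:4](/[CH:1]=[CH:3]\C)=[CH2:7].[N:5]#[N:9]`. As drawn, from left to right, this step is a retro-Diels-Alder loss of dinitrogen from a 3,6-dihydropyridazine to a diene. The reactant `COC(OC)[C:4]1=[CH:1][C@@H:3](C)[N:5]=[N:9][CH2:7]1` is a six-membered ring of four carbons and two adjacent nitrogens. Within it, C3 is bonded to N5 and C7 to N9; these two nitrogens share a double bond, and the carbon-carbon double bond of the ring lies between C1 and C4. C3 is the one stereocentre of the reactant, drawn with a defined configuration. Two bonds break, C3-N5 and C7-N9, and the ring opens. N5 and N9 leave as dinitrogen, `N#N`, in which the two atoms share a triple bond. The other product, `[CH2:7]=[C:4](/[CH:1]=[CH:3]\C)C(OC)OC`, is an open-chain diene. In it, C3-C1 rises to a double bond, and C4-C7 rises to a double bond with C7 as a methylene end. C1-C4 drops to a single bond. The double bond between C3 and C1 is drawn Z, with C4 and the methyl group on the same side. The energies are electronic, in the gas phase; the geometries come from B3LYP-D3(BJ)/def2-SVP and stay the same at both levels; each reaction energy is taken between the separate, relaxed molecules of the two sides. For this step the calculation gives a reaction energy of -34.8 kcal/mol at M06-2X/def2-TZVP and of -33.1 kcal/mol at ωB97M-V/def2-TZVP: a shift of +1.7 kcal/mol. Within the class, over 345 counted steps, the same change of level shifts the reaction energy by +1.1 kcal/mol in the median, by +0.6 kcal/mol to +1.8 kcal/mol in eight of ten; this step is among those counted and lies inside that span. Given a further step of the class, the reaction energy at ωB97M-V/def2-TZVP is estimated as the one at M06-2X/def2-TZVP plus 1.1 kcal/mol; the margin is 0.7 kcal/mol (how far the span above reaches from its median); the margin tells how well the one level can stand in for the other in this class, not how accurate either is. Worked on this step, -34.8 kcal/mol plus 1.1 kcal/mol makes -33.7 kcal/mol; the calculation at ωB97M-V/def2-TZVP has -33.1 kcal/mol; 0.6 kcal/mol apart, inside the margin.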